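Step to work through, drawing first and numbers afterwards: `C[N-:2][N+:7]#[C:4]C1CCC1.[CH2:5]=[O:8]>>C[N:2]1[N:7]=[C:4](C2CCC2)[O:8][CH2:5]1`.

C4-O8 and N2-C5 have to form. Nothing is drawn as breaking outright, but O8-C5 drops to a single bond, and C4-N7 is drawn triple on the left and double on the right. The step drawn here, read from left to right, is a 1,3-dipolar cycloaddition of a nitrile imine to a carbonyl group. Partner A is `C[N-:2][N+:7]#[C:4]C1CCC1`, which bears N2, C4 and N7, and partner B is `[CH2:5]=[O:8]`, which bears C5 and O8. Around the reacting atoms: N2 carries a methyl group, C4 carries a cyclobutyl ring, and C5 has only hydrogens on it. N7 sits between N2 and C4, so the new ring takes in all three, plus C5 and O8 from partner B. The drawing pairs O8 with C4 and C5 with N2. The product is `CN1COC(C2CCC2)=N1`, a five-membered ring.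

Open points for later me. How far have the new bonds come at the saddle point? Which partner hands over electrons? What does bending each partner cost? How high is the climb, and where does the step end?

Geometry comes first. The optimised saddle point has 2.23 Å for C4-O8 and 2.11 Å for N2-C5 at the transition state. For comparison, the ring closes with a C4-O8 distance of 1.37 Å at the product end of the path and an N2-C5 distance of 1.46 Å.

Now the bonding. Charges are IAO charges and bond orders are Wiberg bond orders in the IAO basis, at B3LYP-D3(BJ)/def2-SVP. C4-O8 has made 17% of its change in bond order at the transition state, and N2-C5 has made 31% of its change in bond order. Among the bonds already in the drawing, the saddle point has O8-C5 with a bond order of 1.64, C4-N7 with a bond order of 2.19 and N2-N7 with a bond order of 1.33. Where does that put the structure between the two ends? The saddle point is early.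

Next, the electrons. Partner A has given up 0.21 e of charge at the transition state, and partner B has taken up 0.21 e of charge at the transition state. On the orbital side, the gap from the HOMO of partner B to the LUMO of partner A at B3LYP-D3(BJ)/def2-SVP, 7.1 eV, is larger than the gap from the HOMO of partner A to the LUMO of partner B at B3LYP-D3(BJ)/def2-SVP, 4.4 eV.

Energies from here on: energies are given in electronic energy at ωB97M-V/def2-TZVP//B3LYP-D3(BJ)/def2-SVP in the gas phase and a barrier is counted from the complex of the two partners, unless something else is named. What about the bending? The electronic distortion energy of partner A at B3LYP-D3(BJ)/def2-SVP in the gas phase, 13.2 kcal/mol, is larger than that of partner B, 4.4 kcal/mol. Against that cost stands an electronic interaction energy of -20.8 kcal/mol between the two distorted partners at the transition state at B3LYP-D3(BJ)/def2-SVP in the gas phase.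

So how high is the climb? The calculation gives a barrier of 5.1 kcal/mol in electronic energy above the complex of the two partners at ωB97M-V/def2-TZVP//B3LYP-D3(BJ)/def2-SVP in the gas phase. The step closes with a reaction energy of -58.8 kcal/mol in electronic energy between the minima at the two ends of the path at ωB97M-V/def2-TZVP//B3LYP-D3(BJ)/def2-SVP in the gas phase.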